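`O=[N+]([O-])/[CH:3]=[CH:1]/[CH:4]=[CH2:5].CN(C)C(=O)C[CH:9]=[O:8]`

Both reactions start from the same diene, `[CH2:5]=[CH:4]/[CH:1]=[CH:3]/[N+](=O)[O-]`. The nitro group sits on C3, and C5 is the methylene end. Both partners carry an aldehyde, with C9 double-bonded to O8, and in both C9 has a methylene neighbour. I write out one reaction in full: `O=[N+]([O-])/[CH:3]=[CH:1]/[CH:4]=[CH2:5].CN(C)C(=O)C[CH:9]=[O:8]>>CN(C)C(=O)C[C@@H:9]1[C@H:3]([N+](=O)[O-])[CH:1]=[CH:4][CH2:5][O:8]1`. Two bonds form, C3-C9 and C5-O8. The new ring holds C3, C1, C4, C5, O8 and C9. C1-C4 rises to a double bond. C3-C1 and C4-C5 drop to a single bond, and C9-O8 drops to a single bond as well.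

Now the one change. It sits on the methylene beside C9. The dimethylcarbamoyl member has the partner `CN(C)C(=O)C[CH:9]=[O:8]`. The 4-bromophenyl member has the partner `[O:8]=[CH:9]Cc1ccc(Br)cc1`. I check where that puts the group. It is bonded to the methylene carbon, and that carbon is bonded to C9, an atom that gains a bond. The group stands on no reacting atom and on no atom next to C5 or C3. It is further off.

I have open questions. What does this change do to the barrier? How far has each new bond come in each member? Where on the path does the transition state stand? Where does the step end?

I start with the barrier, and I need a convention for that. Energies are given in electronic energy at ωB97M-V/def2-TZVP//B3LYP-D3(BJ)/def2-SVP in the gas phase and a barrier is counted from the separated molecules, unless something else is named. The members are compared by their endo transition states, and the exo ones are left out. For this pair, from the dimethylcarbamoyl member to the 4-bromophenyl member the barrier in electronic energy above the separated molecules at ωB97M-V/def2-TZVP//B3LYP-D3(BJ)/def2-SVP in the gas phase goes down by 1.9 kcal/mol, from 22.1 kcal/mol to 20.2 kcal/mol.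

Now I look at each transition state. By bond order is meant the Wiberg bond order in the IAO basis, at B3LYP-D3(BJ)/def2-SVP. The changed group hangs off the carbon beside C9. I take C3-C9 now, and then C5-O8. How much of its change in bond order has each made, and how evenly do they go? The two members are about the same in the mean share of their change in bond order that the two forming bonds have made, the share of its change in bond order that C3-C9 has made, the share of its change in bond order that C5-O8 has made and the synchronicity, all at the transition state.

I stay with the dimethylcarbamoyl member for a moment. How do its two new bonds stand against each other? C5-O8 and C3-C9 are about equally far along at the transition state of the dimethylcarbamoyl member.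

Next I place the saddle point on the path. The transition state is central in both members.

I move on to the end of the step. The products are `CN(C)C(=O)C[C@H:9]1[O:8][CH2:5][CH:4]=[CH:1][C@H:3]1[N+](=O)[O-]` and `O=[N+]([O-])[C@H:3]1[CH:1]=[CH:4][CH2:5][O:8][C@H:9]1Cc1ccc(Br)cc1`. Each is a six-membered ring holding O8, with the nitro group on C3 and the double bond at C1-C4. For these two ends, the reaction energy in electronic energy between the separate, relaxed molecules of the two sides at ωB97M-V/def2-TZVP//B3LYP-D3(BJ)/def2-SVP in the gas phase for the 4-bromophenyl member, -27.9 kcal/mol, is higher than that for the dimethylcarbamoyl member, -30.5 kcal/mol.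

Last, I set the two barriers side by side again. The barrier in electronic energy above the separated molecules at B3LYP-D3(BJ)/def2-SVP in the gas phase for the 4-bromophenyl member, 13.4 kcal/mol, is lower than that for the dimethylcarbamoyl member, 15.4 kcal/mol.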